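On seeing `CC(C)=C1CC(=O)O1` beside `CC1(C)[C-]=[O+]C(=O)C1`, the forecaster thought of a carbon shift from one neighbour to the next. In the labelled reaction, `C[C:1](C)=[C:5]1[O:3]C(=O)[CH2:6]1>>C[C:1]1(C)[C-:5]=[O+:3]C(=O)[CH2:6]1`, the methylene carbon C6 is bonded to C5, and C5 carries the double bond to C1, the carbon with the two methyl groups. C6-C5 breaks and C6-C1 forms. The four-membered lactone ring of the reactant thereby becomes a five-membered ring, in which C1 has four carbon neighbours and C5 is left with two neighbours only, C1 and O3. The product is drawn with a negative formal charge on C5 and a positive one on O3.

How costly should such a shift be? The forecaster reasoned that the backward step would run with almost no resistance. It reasoned that an empty orbital on the two-coordinate carbon should pull the migrating group over. The forecaster concluded that the forward step would be strongly uphill, since it would have to make a divalent carbon out of an alkene. Opening the small ring was expected to give something back, and so was donation from the lone pair on O3 toward C5. The forecaster thought that the two methyl groups would steady positive character arising on C1. Its guessed barrier was built on these considerations.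

Where would the saddle point lie? The forecaster expected a late one, close to the product. It pictured a bridged arrangement in which the new bond to C1 would be well developed and the old bond to C5 would be stretched. The migrating carbon was expected to stand closer to C1 than to C5.

What does the calculated path look like? In the calculation, the path runs in one stage, and at the saddle point the reacting atoms C6, C5 and C1 form a ring of three atoms.

How long is the bond being made? The optimised saddle point has C6-C1 measuring 1.93 Å at the transition state, and the same bond ends as C6-C1 measuring 1.54 Å at the product end of the path. The blind forecast of 1.72 Å for C6-C1 at the transition state came out 0.21 Å too short.

How long is the bond being given up? It starts as C6-C5 measuring 1.51 Å at the reactant end of the path, and the saddle point shows C6-C5 measuring 1.84 Å at the transition state. On this distance, the forecast of 2.05 Å for C6-C5 came out 0.21 Å too long.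

How far have the two bonds come by another yardstick? A word on definitions is needed: charges are IAO charges and bond orders are Wiberg bond orders in the IAO basis, at B3LYP-D3(BJ)/def2-SVP. The migrating carbon holds a C6-C1 bond order of 0.48 at the transition state and a C6-C5 bond order of 0.51. The two bonds that only change their order stand at a C5-O3 bond order of 0.91 and a C5-C1 bond order of 1.32. Counted as progress, C6-C1 has covered 49% of the way to its product bond order, and C6-C5 has covered 50% of the way to its product bond order. As to the place of the saddle point along the path, the blind forecast that the transition state would be late does not hold: the transition state is central.

How does the charge move on the three carbons of the ring? For C5 the analysis yields 0.16 e on C5 at the reactant end of the path and -0.08 e on C5 at the transition state. C1 carries -0.02 e on C1 at the reactant end of the path and 0.13 e on C1 at the transition state. C6 itself has -0.34 e on C6 at the reactant end of the path and -0.29 e on C6 at the transition state.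

What remains is the energy, and the convention comes with it: the level is ωB97M-V/def2-TZVP//B3LYP-D3(BJ)/def2-SVP in the gas phase and the energies are given in electronic energy, unless something else is named; a barrier is counted from the minimum at the reactant end of the path. The two ends of the path are separated by a reaction energy in electronic energy between the minima at the two ends of the path at ωB97M-V/def2-TZVP//B3LYP-D3(BJ)/def2-SVP in the gas phase that comes to 32.0 kcal/mol.

How high is the saddle point? With the functional of the geometry itself the calculation gives a barrier of 76.8 kcal/mol in electronic energy above the minimum at the reactant end of the path at B3LYP-D3(BJ)/def2-SVP in the gas phase. A second functional on the same geometries yields a barrier of 73.0 kcal/mol in electronic energy above the minimum at the reactant end of the path at M06-2X/def2-TZVP//B3LYP-D3(BJ)/def2-SVP in the gas phase. The third treatment arrives at a barrier of 71.7 kcal/mol in electronic energy above the minimum at the reactant end of the path at ωB97M-V/def2-TZVP//B3LYP-D3(BJ)/def2-SVP in the gas phase. The blind forecast of 47.0 kcal/mol for the barrier in electronic energy above the minimum at the reactant end of the path at ωB97M-V/def2-TZVP//B3LYP-D3(BJ)/def2-SVP in the gas phase came out 24.7 kcal/mol too low. At this level the saddle point also lies far above the minimum at the product end, so the backward step meets more resistance than the forecaster expected.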